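The reactant side holds a conjugated four-carbon chain with two terminal methylene groups and an aldehyde whose carbonyl carbon carries a cyclopropyl ring: `[CH2:7]=[CH:1][CH:5]=[CH2:3].C1CC1[CH:8]=[O:6]>>C1CC1[C@@H:8]1[CH2:7][CH:1]=[CH:5][CH2:3][O:6]1`. As drawn, C7-C8 forms and C3-O6 forms, which closes a six-membered ring containing one oxygen. Partner A is `[CH2:7]=[CH:1][CH:5]=[CH2:3]`, which bears C1, C3, C5 and C7, and partner B is `[O:6]=[CH:8]C1CC1`, which bears O6 and C8. In the calculation, the reactant end of the path is one complex in which the two partners lie side by side.

In e, and in the order reactant end of the path, transition state, product end, the labelled atoms bear these IAO charges, at B3LYP-D3(BJ)/def2-SVP: C7 -0.28, -0.29, -0.26; C1 -0.14, -0.09, -0.14; C5 -0.14, -0.19, -0.17; C3 -0.28, -0.12, -0.04; C8 0.27, 0.17, 0.10; O6 -0.40, -0.44, -0.40.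

C3 is the methylene end of the chain that becomes bonded to the carbonyl oxygen O6, and the largest shift toward positive charge among the labelled atoms on the way to the transition state is C3's: 0.16 e. For the whole four-carbon chain, partner A as a whole bears a net charge of +0.17 e at the transition state: it has given up that much negative charge to the other partner.

Bond by bond, the Wiberg order (IAO basis, at B3LYP-D3(BJ)/def2-SVP) at the reactant end of the path, the transition state, the product end: C7-C8 0.00, 0.46, 0.98; C3-O6 0.01, 0.38, 0.98; C1-C5 1.10, 1.43, 1.91; C7-C1 1.90, 1.41, 1.03; C5-C3 1.90, 1.46, 1.02; C8-O6 1.87, 1.42, 0.94.

Over the bonds that form or break (C7-C8 and C3-O6), and not over those that only change their order, the synchronicity at the transition state comes to 0.90; at 1 all of them would have gone through the same share of their change in bond order. The reacting atoms form a ring of six atoms at the endo transition state, and each molecule has to change its shape to take its place in that ring: to reach its shape at the transition state partner A needs 27.4 kcal/mol of electronic energy and partner B 16.0 kcal/mol at B3LYP-D3(BJ)/def2-SVP in the gas phase: the larger part of the distortion is partner A's. Against this cost the computed structure shows an electronic interaction energy of -19.0 kcal/mol between the two distorted partners at the transition state at B3LYP-D3(BJ)/def2-SVP in the gas phase. Added up over the changing bonds that end at one atom, the Wiberg orders at the reactant end of the path, at the transition state and at the product end come to: C3 (C3-O6 and C5-C3): 1.91, 1.84, 2.00, at the transition state neither lowest nor highest by as much as 0.10. For the closure of the oxygen-containing ring from the chain and the aldehyde, the calculation gives a 29.0 kcal/mol barrier in electronic energy above the separated molecules at ωB97M-V/def2-TZVP//B3LYP-D3(BJ)/def2-SVP in the gas phase.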